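A forecaster working blind could see the drawn structures, the bonds that change, the level, the medium and the question asked, and it could see no number from the calculation. The reaction in question is `C[N-:3][N+:8]#[C:7]C(F)(F)F.Clc1cccc(C[C:6]#[CH:1])c1>>C[n:3]1[n:8][c:7](C(F)(F)F)[cH:1][c:6]1Cc1cccc(Cl)c1`. The step drawn here, read from left to right, is a 1,3-dipolar cycloaddition of a nitrile imine to an alkyne. Partner A is `C[N-:3][N+:8]#[C:7]C(F)(F)F`, which bears N3, C7 and N8, and partner B is `[CH:1]#[C:6]Cc1cccc(Cl)c1`, which bears C1 and C6.

The drawing alone settles a good deal. In partner A a methyl group stands on N3, which bears a negative formal charge. N3 is bonded to N8, which bears a positive formal charge, and N8 is triply bonded to C7, which carries the trifluoromethyl group. In partner B a triple bond joins C1 and C6. C1 is the terminal carbon with its hydrogen, and C6 carries the methylene link to the chlorophenyl ring. Two bonds form, C7-C1 and N3-C6, and they close a ring of five atoms. Going round that ring in the product, N3 is bonded to N8, N8 to C7, C7 to C1, C1 to C6 and C6 back to N3. The product bears neither formal charge, and the methyl group and the methylene link stand on neighbouring ring atoms.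

The forecaster reasoned that the trifluoromethyl group would make C7 the electrophilic end of the dipole. C7 should then pair with C1, which the forecaster judged to be the more nucleophilic alkyne carbon. The forecaster assumed that N3-C6 would form later, because it would join two substituted atoms and be the less polarized bond. It expected the C7-C1 contact at the transition state to be clearly the shorter one, with the N3-C6 contact still long. Partner A was thought to be a reactive dipole, and the trifluoromethyl group should lower its empty orbital to give good orbital matching with the alkyne. The forecaster judged the chlorophenyl ring too remote from the reacting carbons to do much. The forecaster inferred the height of the barrier above the complex of the two partners from that matching. The forecaster expected the closure of the ring to be strongly exothermic, and it reasoned that the transition state should lie early.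

The calculation locates a saddle point with a single imaginary frequency of 335i cm-1. In the optimised structure one new contact is C7-C1 measuring 2.22 Å at the transition state. The forecast of 2.20 Å for C7-C1 came out 0.02 Å too short, which counts as a hit. The other new contact is N3-C6 measuring 2.64 Å. The forecast of 2.45 Å for N3-C6 came out 0.19 Å too short. The path ends with C7-C1 measuring 1.41 Å at the product end of the path and N3-C6 measuring 1.37 Å.

The bond orders are of Wiberg's kind, in the IAO basis, at B3LYP-D3(BJ)/def2-SVP. How far have the new bonds come at the saddle point? The structure there has C7-C1 with a bond order of 0.25 at the transition state and N3-C6 with a bond order of 0.14. C7-C1 has made 18% of its change in bond order, and N3-C6 has made 11% of its change in bond order. The two forming bonds have made 15% of their change in bond order on average, and the structure has a synchronicity of 0.74 at the transition state. The bonds already present in the partners stand at N8-N3 with a bond order of 1.56 at the transition state, C7-N8 with a bond order of 1.96 and C1-C6 with a bond order of 2.63. The blind forecast that the transition state would be early holds: the transition state is early.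

What of the course of the path? Along the path the bonds change in one stage, and along the path N3-C6 lags behind C7-C1. Of the stretching of the two forming bonds in the imaginary mode, C7-C1 makes up 80%.

Next come the energies. Energies are given in electronic energy at ωB97M-V/def2-TZVP//B3LYP-D3(BJ)/def2-SVP in the gas phase, unless something else is named, and a barrier is counted from the complex of the two partners. Among the frontier orbitals of the partners, the gap from the HOMO of partner B to the LUMO of partner A at B3LYP-D3(BJ)/def2-SVP, 5.2 eV, is smaller than the gap from the HOMO of partner A to the LUMO of partner B at B3LYP-D3(BJ)/def2-SVP, 6.4 eV. Reaching the geometry of the saddle point costs each partner energy, and the electronic distortion energy of partner A at B3LYP-D3(BJ)/def2-SVP in the gas phase, 10.3 kcal/mol, is larger than that of partner B, 4.3 kcal/mol. Against that cost stands an electronic interaction energy of -14.7 kcal/mol between the two distorted partners at the transition state at B3LYP-D3(BJ)/def2-SVP in the gas phase. Over the whole step the calculation gives a reaction energy in electronic energy between the minima at the two ends of the path at ωB97M-V/def2-TZVP//B3LYP-D3(BJ)/def2-SVP in the gas phase that comes to -113.7 kcal/mol.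

The remaining question is the height of the climb. Keeping the structures of the saddle point and of the minima on both sides as B3LYP-D3(BJ)/def2-SVP gave them, the barrier in electronic energy above the complex of the two partners in the gas phase is 8.7 kcal/mol at B3LYP-D3(BJ)/def2-SVP, 12.8 kcal/mol at M06-2X/def2-TZVP, 8.0 kcal/mol at PBE0-D3(BJ)/def2-SVP, 9.0 kcal/mol at PBE0-D3(BJ)/def2-TZVP and 11.6 kcal/mol at ωB97M-V/def2-TZVP. The blind forecast of 15.0 kcal/mol for the barrier in electronic energy above the complex of the two partners at ωB97M-V/def2-TZVP//B3LYP-D3(BJ)/def2-SVP in the gas phase came out 3.4 kcal/mol too high.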